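In the reaction `C[C@@:9]1(c2c(F)c(F)c(F)c(F)c2F)[CH2:5][CH:6]=[N:4]1>>C/[C:9](c1c(F)c(F)c(F)c(F)c1F)=[N:4]/[CH:6]=[CH2:5]`, the one bond that has to break is C5-C9, and no new bond joins atoms that stood apart. The reactant is a four-membered ring with a methyl group and a pentafluorophenyl group on one ring carbon. That carbon is C9; it is bonded to C5 and to N4 in the ring, and C6 links C5 to N4. Around the ring the drawing shifts the double bond: C6-N4 drops to a single bond, N4-C9 rises to a double bond, and C5-C6 rises to a double bond. The product is an open chain running from C5 through C6 and N4 to C9.

As drawn, from left to right, this step is a four-electron ring opening of a 1-azetine.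

How high is the saddle point between these two structures? From which zero is that height taken? And how far does the figure move when the level of theory or the surrounding medium is changed?

To put a height on the step, barriers are counted from the reactant at its lowest located minimum; unless something else is named they are given in electronic energy, in the gas phase, at ωB97M-V/def2-TZVP//B3LYP-D3(BJ)/def2-SVP. On that convention the calculation finds a barrier in electronic energy above the reactant at its lowest located minimum at ωB97M-V/def2-TZVP//B3LYP-D3(BJ)/def2-SVP in the gas phase that comes to 37.2 kcal/mol.

The zero is the next thing to examine, since the path has a minimum of its own on the reactant side. Taken from that starting point, the same saddle point has a barrier in electronic energy above the minimum at the reactant end of the path at ωB97M-V/def2-TZVP//B3LYP-D3(BJ)/def2-SVP in the gas phase that comes to 37.1 kcal/mol.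

The level of theory comes next, with the structures left untouched. With the saddle point and the minima on both sides kept as optimised at B3LYP-D3(BJ)/def2-SVP, the barrier in electronic energy above the reactant at its lowest located minimum in the gas phase comes to 32.6 kcal/mol at B3LYP-D3(BJ)/def2-SVP, 33.6 kcal/mol at B3LYP-D3(BJ)/6-31G(d), 38.0 kcal/mol at ωB97X-D/6-311+G(d,p), 37.8 kcal/mol at ωB97X-D/def2-TZVP and 37.2 kcal/mol at ωB97M-V/def2-TZVP.

Each of these can be set against the level that supplied the geometry. In electronic energy in the gas phase, the change from B3LYP-D3(BJ)/def2-SVP to B3LYP-D3(BJ)/6-31G(d)//B3LYP-D3(BJ)/def2-SVP moves the barrier, counted from the reactant at its lowest located minimum, by 1.0 kcal/mol, which counts as about the same. For the first of the remaining comparisons, in electronic energy in the gas phase, the change from B3LYP-D3(BJ)/def2-SVP to ωB97X-D/6-311+G(d,p)//B3LYP-D3(BJ)/def2-SVP raises the barrier, counted from the reactant at its lowest located minimum, by 5.4 kcal/mol. The other one runs the same way: in electronic energy in the gas phase, the change from B3LYP-D3(BJ)/def2-SVP to ωB97X-D/def2-TZVP//B3LYP-D3(BJ)/def2-SVP raises the barrier, counted from the reactant at its lowest located minimum, by 5.2 kcal/mol.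

The surrounding medium is the last variable here, and four continuum settings are available. The first pair shares one solvent. Going from the gas phase to a conductor-like polarizable continuum model of acetonitrile at B3LYP-D3(BJ)/def2-SVP, in electronic energy, moves the barrier, counted from the reactant at its lowest located minimum, by 0.6 kcal/mol, which counts as about the same. Its partner setting differs: going from the gas phase to the SMD (solvation model based on density) continuum model of acetonitrile at B3LYP-D3(BJ)/def2-SVP, in electronic energy, raises the barrier, counted from the reactant at its lowest located minimum, by 1.3 kcal/mol. The second pair shares another solvent. Going from the gas phase to a conductor-like polarizable continuum model of toluene at B3LYP-D3(BJ)/def2-SVP, in electronic energy, moves the barrier, counted from the reactant at its lowest located minimum, by 0.3 kcal/mol, which counts as about the same. Its partner setting reads alongside: going from the gas phase to the SMD (solvation model based on density) continuum model of toluene at B3LYP-D3(BJ)/def2-SVP, in electronic energy, moves the barrier, counted from the reactant at its lowest located minimum, by 0.9 kcal/mol, which counts as about the same.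

Where does the step lead, once the ring has opened to the chain? The step has a reaction energy of -10.7 kcal/mol in electronic energy between the minima at the two ends of the path at B3LYP-D3(BJ)/def2-SVP in the gas phase. It also has a reaction energy of -5.6 kcal/mol in electronic energy between the minima at the two ends of the path at ωB97M-V/def2-TZVP//B3LYP-D3(BJ)/def2-SVP in the gas phase.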